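`[Ni:2]([Br:5])(<-[C:6]1N(C)C(C)=C(N1C)C)[CH2:1][CH2:4]c1ccc(CSc2oc(-c3ccc(N(C)C)cc3)nn2)cn1`

A: The pyridine ring on C4, with its thioether, oxadiazole and dimethylaminophenyl tail, is the same on both sides of the step, and Br5 and C6 stay on Ni2. Here is the step: `[Ni:2]([Br:5])(<-[C:6]1N(C)C(C)=C(N1C)C)[CH2:1][CH2:4]c1ccc(CSc2oc(-c3ccc(N(C)C)cc3)nn2)cn1>>[NiH:2]<-1(<-[CH2:1]=[CH:4]1c1ncc(CSc2oc(nn2)-c2ccc(N(C)C)cc2)cc1)([Br:5])<-[C:6]1N(C)C(C)=C(C)N1C`

B: The step is a beta-hydride elimination at nickel. In the drawing, C1 is a methylene bonded to Ni2 and to C4, and C4 bears H4 and the pyridine ring.

A: What sits on the metal?

B: The ligands on Ni2 at the start include a tetramethyl imidazolylidene carbene and bromide. C6 lies between the ring nitrogens, each bearing a methyl group. An arrow in the drawing shows a ligand atom that lends electrons to the metal, and arrows from neighbouring carbons stand together for one side-on hold. At the start H4 and C4 are held by Ni2 in an agostic contact, which the drawing leaves out.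

A: What changes?

B: In the drawing Ni2-H4 forms while C4-H4 breaks; C4 joins Ni2 as part of the bound alkene.

A: Which method stands behind the structures?

B: A neural network potential named OrbMol v2 provided coordinates and energies. The complex was taken as a singlet throughout.

A: And the forecast?

B: The forecaster had the structures, the type of step, the method and a remark on the start, but no number. The forecaster read the start as already far along the path, with the carbon-hydrogen bond stretched in advance and only a short slide of H4 from C4 onto Ni2 left to make. It judged that an electron-poor metal with just a weak contact filling its open site favoured a small barrier. The strongly donating carbene at C6 seemed an uncomfortable partner for the alkyl carbon C1 across the metal, whereas the final square arrangement paired alkene with carbene and hydride with bromide, which promised further help. It reasoned that the electron-poor pyridine ring on C4 weakened the bond to H4 and conjugated with the emerging alkene, though the hold on the metal took back part of that gain. The distant thioether, oxadiazole and aminophenyl groups, the unbound ring nitrogen and the compact carbene were judged to do almost nothing. The forecaster reckoned that breaking the carbon-hydrogen and metal-alkyl bonds cost slightly more than the metal-hydride bond and the alkene hold repaid, giving a mildly uphill step. The saddle point was pictured as fairly late yet low, with H4 already near its final distance from Ni2.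

A: What did the calculation find in the geometry?

B: C4-H4 is 1.21 Å in the starting form. In the starting form Ni2-C4 reads 2.11 Å. Ni2-H4 is 1.63 Å in the starting form, 1.45 Å at the top of the barrier and 1.45 Å in the final form. The guess of 1.48 Å for Ni2-H4 at the transition state turned out 0.03 Å too long. In the starting form Ni2-C1 is 1.88 Å, at the top of the barrier 2.00 Å. In the starting form C1-C4 is 1.49 Å, at the top of the barrier 1.40 Å, in the final form 1.36 Å. Ni2-C6 goes from 1.95 Å in the starting form to 1.90 Å at the top of the barrier and to 1.86 Å in the final form. Ni2-Br5 runs from 2.31 Å through 2.37 Å at the top of the barrier to 2.41 Å. The angle C6-Ni2-H4 is 91° in the starting form, 87° at the top of the barrier and 79° in the final form. On Ni2, C1 lies opposite C6 at the start and the former H4 opposite Br5 at the end; rearranged forms were not examined. The saddle-point length of C4-H4 is left out, as the method fixes it less well.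

A: And the energies?

B: OrbMol v2 aims to copy ωB97M-V/def2-TZVPD; a small network trained at this level on similar steps corrected the electronic energies.

A: Where is the zero?

B: The zero is the starting minimum, in gas-phase electronic energy. The step takes a climb of 3.2 kcal/mol to the saddle point. One initial conformer stands behind the barrier. Counted from the start, the final form is 2.1 kcal/mol higher.

A: How did the forecast fare?

B: On the barrier the forecaster offered 6.0 kcal/mol, which is 2.8 kcal/mol too high. On the end minus the start the forecaster named 2.0 kcal/mol, which is 0.1 kcal/mol too low.

A: How firm are these energies?

B: One barrier of the step, forward or back, lies near the error of the method. Zero-point energy is left out of the electronic energies, and a hydrogen moves in this step. The reverse barrier stays below one kcal/mol once zero-point energy is added.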